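The bonds to make and to break can be read off `C[C:2](/[CH:9]=[C:7](/c1cccc([N+](=O)[O-])c1)[CH:1]=[CH2:5])=[C:8]=O>>C[C:2]1=[CH:9][C:7](c2cccc([N+](=O)[O-])c2)=[CH:1][CH2:5][C:8]1=O`. One bond forms, C8-C5, and no bond breaks. The open chain runs C8, C2, C9, C7, C1, C5, so its two ends are the carbon that bears the oxygen and the methylene end. In the same step C8-C2 drops to a single bond, C2-C9 rises to a double bond, C9-C7 drops to a single bond, C7-C1 rises to a double bond and C1-C5 drops to a single bond. The methyl group stays on C2 and the nitrophenyl group stays on C7.

The step drawn here, read from left to right, is a six-electron ring closure of a dienylketene to a cyclohexa-2,4-dienone.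

How high is the barrier to that one new bond? What becomes of the figure when the kind of energy is swapped, or the method? And where does the step end up?

Any energy needs its terms stated: barriers are counted from the minimum at the reactant end of the path; unless something else is named they are given in electronic energy, in the gas phase, at ωB97M-V/def2-TZVP//B3LYP-D3(BJ)/def2-SVP. For the step, the calculation finds a barrier of 10.1 kcal/mol in electronic energy above the minimum at the reactant end of the path at ωB97M-V/def2-TZVP//B3LYP-D3(BJ)/def2-SVP in the gas phase.

Now go through the kinds of energy one at a time. With the zero-point term included, the step has a barrier of 9.8 kcal/mol in electronic energy with zero-point energy above the minimum at the reactant end of the path at ωB97M-V/def2-TZVP//B3LYP-D3(BJ)/def2-SVP in the gas phase. Passing to enthalpy, the step has a barrier of 9.1 kcal/mol in enthalpy above the minimum at the reactant end of the path at ωB97M-V/def2-TZVP//B3LYP-D3(BJ)/def2-SVP in the gas phase. Free energy comes next, with a barrier of 10.8 kcal/mol in free energy (harmonic, 1 atm) above the minimum at the reactant end of the path at ωB97M-V/def2-TZVP//B3LYP-D3(BJ)/def2-SVP in the gas phase.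

The treatment of low modes after Grimme gives each vibration an entropy between that of a harmonic oscillator and that of a free rotor, closer to the rotor the softer the vibration, while zero-point energy and enthalpy stay harmonic. Treated that way, the step shows a barrier of 10.6 kcal/mol in free energy (low modes after Grimme, 1 atm) above the minimum at the reactant end of the path at ωB97M-V/def2-TZVP//B3LYP-D3(BJ)/def2-SVP in the gas phase. Changing the standard state gives a barrier of 10.8 kcal/mol in free energy (harmonic, 1 M) above the minimum at the reactant end of the path at ωB97M-V/def2-TZVP//B3LYP-D3(BJ)/def2-SVP in the gas phase and a barrier of 10.6 kcal/mol in free energy (low modes after Grimme, 1 M) above the minimum at the reactant end of the path at ωB97M-V/def2-TZVP//B3LYP-D3(BJ)/def2-SVP in the gas phase.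

Now swap the method and keep the structures. On the geometries optimised at B3LYP-D3(BJ)/def2-SVP, the saddle point's and those of the minima on both sides, the barrier in electronic energy above the minimum at the reactant end of the path in the gas phase comes to 6.4 kcal/mol at B3LYP-D3(BJ)/def2-SVP, 7.4 kcal/mol at B3LYP-D3(BJ)/def2-TZVP, 10.4 kcal/mol at M06-2X/def2-TZVP, 9.4 kcal/mol at ωB97X-D/def2-SVP and 10.1 kcal/mol at ωB97M-V/def2-TZVP. Taking the methods one at a time, going from B3LYP-D3(BJ)/def2-SVP to B3LYP-D3(BJ)/def2-TZVP//B3LYP-D3(BJ)/def2-SVP, in electronic energy in the gas phase, moves the barrier, counted from the minimum at the reactant end of the path, by 1.0 kcal/mol, which counts as about the same. Next, going from B3LYP-D3(BJ)/def2-SVP to M06-2X/def2-TZVP//B3LYP-D3(BJ)/def2-SVP, in electronic energy in the gas phase, raises the barrier, counted from the minimum at the reactant end of the path, by 3.9 kcal/mol. Finally, going from B3LYP-D3(BJ)/def2-SVP to ωB97X-D/def2-SVP//B3LYP-D3(BJ)/def2-SVP, in electronic energy in the gas phase, raises the barrier, counted from the minimum at the reactant end of the path, by 2.9 kcal/mol.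

The step shows a reaction energy in electronic energy between the minima at the two ends of the path at B3LYP-D3(BJ)/def2-SVP in the gas phase that comes to -32.4 kcal/mol. It also shows a reaction energy in electronic energy between the minima at the two ends of the path at ωB97M-V/def2-TZVP//B3LYP-D3(BJ)/def2-SVP in the gas phase that comes to -32.9 kcal/mol.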